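`N#C[C:3]1=[C:9](C#N)[C@H:2]2[CH2:7][CH2:5][C@@H:4]1[CH:8]=[C:6]2C(=O)C(F)(F)F`

As a bench chemist, I look at the groups on the drawing to begin with. A cyano group sits on C3 and another on C9, the two ends of one carbon-carbon double bond, while a trifluoroacetyl group sits on C6, one end of the second double bond, C8-C6, whose other end, C8, carries a hydrogen. The step as drawn is `N#C[C:3]1=[C:9](C#N)[C@H:2]2[CH2:7][CH2:5][C@@H:4]1[CH:8]=[C:6]2C(=O)C(F)(F)F>>N#C[c:3]1[c:9](C#N)[cH:2][c:6](C(=O)C(F)(F)F)[cH:8][cH:4]1.[CH2:7]=[CH2:5]`. The step drawn here, read from left to right, is a retro-Diels-Alder loss of an alkene from a bicyclooctadiene to an arene.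

The reactant is a bicycle with two bridgehead carbons, C2 and C4, each carrying one hydrogen. Three two-carbon bridges join them: one through C9 and C3 with both cyano groups, one through C6 and C8 with the ketone, and a saturated one through the methylene carbons C7 and C5. C2 is bonded to C9, C6 and C7; C4 is bonded to C3, C8 and C5. So C9 and C6, each with its group, stand next to the bridgehead C2, and C3, with its cyano group, stands next to the bridgehead C4.

Two bonds break: C2-C7 and C4-C5, the links that tie the saturated bridge to the bridgeheads. That bridge leaves as ethylene, `[CH2:7]=[CH2:5]`, and C5-C7, single in the reactant, rises to a double bond. C2-C9, C2-C6, C3-C4 and C4-C8, all single as drawn, gain double-bond character, and C9-C3 and C8-C6 become bonds of the new ring. What is new in `N#C[c:3]1[cH:4][cH:8][c:6](C(=O)C(F)(F)F)[cH:2][c:9]1C#N` is that six-membered benzene ring, built from the two bridgeheads and the two unsaturated bridges: C2, C4 and C8 each bear a hydrogen, C3 and C9 a cyano group, and C6 the trifluoroacetyl group.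

Gas phase, electronic energies, barriers from the reactant at its lowest located minimum; the geometries come from B3LYP-D3(BJ)/def2-SVP. The barrier of this step: 33.9 kcal/mol at M06-2X/def2-TZVP; 37.0 kcal/mol at ωB97M-V/def2-TZVP; the move, +3.1 kcal/mol. The class's own record, 112 steps computed alike: a median move of +3.2 kcal/mol, eight of ten from +2.9 kcal/mol to +3.5 kcal/mol: this step lies inside that span. The barrier at M06-2X/def2-TZVP with the class's median added came within 0.3 kcal/mol of the barrier at ωB97M-V/def2-TZVP in eight of ten or more of these steps: allow for as much on a next step of the class. This step's own sum, 37.1 kcal/mol, misses its barrier at ωB97M-V/def2-TZVP by 0.1 kcal/mol: within the allowance; taken as it is, the barrier at M06-2X/def2-TZVP misses that at ωB97M-V/def2-TZVP by 3.1 kcal/mol; this step is one of the 112 steps counted.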